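`O=[C:2]([CH:3]=[N+:1]=[N-:6])[CH2:7]C(F)(F)F`

Reading the drawing as a bench chemist does, start at the carbonyl carbon C2. It carries its oxygen, the diazo carbon C3 on one side and the methylene carbon C7 on the other. C3 holds one hydrogen and the diazo unit, with the formal positive charge on N1 and the formal negative charge on the terminal N6. C7 holds two hydrogens and a trifluoromethyl group, whose own carbon has no label in the drawing and is joined to three fluorines. The chain is open, with no ring anywhere. The reactant is `[N-]=[N+]=CC(=O)CC(F)(F)F`, or with its reacting atoms numbered, `O=[C:2]([CH:3]=[N+:1]=[N-:6])[CH2:7]C(F)(F)F`.

The step as drawn takes this one molecule to two: `O=[C:2]([CH:3]=[N+:1]=[N-:6])[CH2:7]C(F)(F)F>>[N:6]#[N:1].O=[C:2]=[CH:3][CH2:7]C(F)(F)F`. At the diazo end, C3-N1 breaks, and the two nitrogens leave as `[N:6]#[N:1]`, with N1-N6 becoming the triple bond of that small molecule. In the same step, C7-C2 breaks and C7-C3 forms: the methylene carbon shifts from the carbonyl carbon to its neighbour, and it carries its two hydrogens and the trifluoromethyl group along. C2-C3 rises to a double bond.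

The organic product is the ketene `O=[C:2]=[CH:3][CH2:7]C(F)(F)F`. C2 keeps its oxygen and now has no other neighbour besides C3. C3 keeps its hydrogen and has taken on the methylene carbon, which still bears the trifluoromethyl group. The group therefore ends up one carbon along the chain from where it was drawn, measured from the oxygen, and every atom of the reactant is accounted for in the ketene or in the departed nitrogen molecule. A card of this reaction's class is counted over 56 reactions that we have computed ourselves, each with a path that joins its two ends; each is, as drawn, a Wolff rearrangement; all of them start from a diazoketone in which a primary carbon shifts (Wolff). The level is ωB97M-V/def2-TZVP//B3LYP-D3(BJ)/def2-SVP in the gas phase, the energies are electronic, and a barrier counts from the minimum at the reactant end of the path. The card's median barrier is 34.0 kcal/mol, and eight of ten of its barriers lie between 33.0 kcal/mol and 36.1 kcal/mol. With each member left out in turn, the median of the others misses its barrier by 1.0 kcal/mol on the mean and comes within two kcal/mol for 88% of them. Made without this reaction, the estimate is 34.0 kcal/mol. Computed for this reaction itself, the barrier is 36.8 kcal/mol. Among the card's barriers this one lies over the upper end of the span that holds eight of ten. The estimate missed by 2.8 kcal/mol, too low; that is larger than the card's mean error of 1.0 kcal/mol. At the saddle point, for C7-C3 the card's middle eight tenths run from 2.20 Å to 2.24 Å, the card's estimate is 2.22 Å, the calculated length 2.18 Å; for C7-C2 the card's middle eight tenths run from 1.59 Å to 1.64 Å, the card's estimate is 1.60 Å, the calculated length 1.62 Å; for C3-N1 the card's middle eight tenths run from 2.11 Å to 2.23 Å, the card's estimate is 2.19 Å, the calculated length 2.27 Å. By how far its bonds have changed, this is a central transition state.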